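I have this reaction in front of me, `[CH2:9]=[O+:3][O-:1].c1ccc(C[CH:8]=[CH2:6])cc1>>c1ccc(C[C@@H:8]2[CH2:9][O:3][O:1][CH2:6]2)cc1`: which bonds have to be made and broken, and what does each molecule bring to them?

Two bonds form, C9-C8 and O1-C6, and each joins an atom of one reactant to an atom of the other. C9-O3 drops to a single bond, and C8-C6 drops to a single bond.

As drawn, from left to right, this step is a 1,3-dipolar cycloaddition of a carbonyl oxide to an alkene.

Take the left side of the arrow. The first reactant, `[CH2:9]=[O+:3][O-:1]`, is a chain of three heavy atoms: the methylene carbon C9, the middle oxygen O3 with a formal positive charge, and the end oxygen O1 with a formal negative charge. C9 bears two hydrogens and no other substituent. The second reactant, `[CH2:6]=[CH:8]Cc1ccccc1`, is a benzene ring joined through a methylene link to the alkene carbons. C8 is the inner alkene carbon and bears the benzyl group and one hydrogen, while C6 is the methylene end.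

On the right of the arrow stands a single molecule, `c1ccc(C[CH:8]2[CH2:9][O:3][O:1][CH2:6]2)cc1`, a five-membered ring with two neighbouring oxygen atoms and a benzyl group on one ring carbon. Neither drawn double bond comes apart, as each of those atom pairs stays joined. The formal charges are gone, and O3 and O1 are neutral in the product. C8 is drawn with a stereo mark in the reaction, but it is not a stereocentre, as its two ring branches differ only in their labels.

Both reaction energies are differences between the separate, relaxed molecules of the two sides, product side less reactant side; geometries, harmonic frequencies and energies are all computed at B3LYP-D3(BJ)/def2-SVP in the gas phase; the class is one in which two molecules become one; 298.15 K, every species an ideal gas at 1 atm. In electronic energy the reaction energy is -67.5 kcal/mol, in free energy -49.3 kcal/mol: this step's correction comes to +18.2 kcal/mol. +14.0 kcal/mol is the entropy term by itself: two freely moving molecules have become one, which trades translation and rotation for vibration; zero-point energy and thermal enthalpy make up the other +4.2 kcal/mol of the correction. Leaving the class aside and counting all 22,021 computed steps in which two molecules become one, none larger than 28 non-hydrogen atoms, the corrections have their median at +18.1 kcal/mol; +16.1 kcal/mol to +19.7 kcal/mol holds four in five; without a class to go by, the estimate is the electronic reaction energy plus 18.1 kcal/mol, give or take 2.0 kcal/mol. That margin comes from the classes counted, most of them cycloadditions, and does not hold for every class: many steps that join two molecules add only about 15 kcal/mol. Among 241 counted steps of this class the median correction is +17.9 kcal/mol; +17.2 kcal/mol to +18.6 kcal/mol holds four in five; the step told here stands inside that range. To estimate the reaction energy in free energy of a further step of this class, add 17.9 kcal/mol to its electronic reaction energy and allow 0.7 kcal/mol (how far that range reaches from its median); neither margin says how accurate a reaction energy is at this level: each measures the spread of the correction. Here the rule by the count of molecules yields -49.4 kcal/mol and the calculation -49.3 kcal/mol: a gap of 0.1 kcal/mol, inside that rule's margin of 2.0 kcal/mol. The class's rule on this step: -67.5 kcal/mol plus 17.9 kcal/mol gives -49.6 kcal/mol, 0.3 kcal/mol from the computed -49.3 kcal/mol, inside the class's margin of 0.7 kcal/mol; of the two the rule by the count of molecules lands nearer.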